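As drawn in `CC[N+:4](=[CH2:5])[C-:8](C#N)[C:2](CC)=[O:7]>>CC[N:4]1[CH2:5][O:7][C:2](CC)=[C:8]1C#N`, C5 is a methylene carbon with two hydrogens, N4 bears an ethyl group, C8 a cyano group and C2 a second ethyl group beside its oxygen O7. The step drawn here, read from left to right, is a ring closure of an acyl azomethine ylide to a 4-oxazoline. The reactant `[CH2:5]=[N+:4](CC)[C-:8](C#N)[C:2](=[O:7])CC` is an open-chain molecule with two formal charges on neighbouring atoms, plus on N4 and minus on C8. Its atoms C5, N4, C8, C2 and O7 are linked in that order, and the two ends of this chain, the methylene carbon and the carbonyl oxygen, share no bond. The product `CC[C:2]1=[C:8](C#N)[N:4](CC)[CH2:5][O:7]1` is a neutral five-membered ring containing one nitrogen and one oxygen. The one new bond is C5-O7, which closes that ring between the methylene carbon and the oxygen. No pair of bonded atoms comes apart in the drawing. What changes among the other bonds of the chain is their order: N4-C5 drops to a single bond, C2-O7 drops to a single bond, and C8-C2 rises to a double bond. The formal plus on N4 and the formal minus on C8 have no counterpart on the product side. Geometries, harmonic frequencies and energies are all computed at B3LYP-D3(BJ)/def2-SVP in the gas phase; a reaction energy here is the product side's energy less the reactant side's, taken between the reactant and the product, each at its lowest located minimum; throughout this class one molecule becomes another; the free energies refer to 298.15 K and to ideal gases at 1 atm each; by the entropy term is meant minus the temperature times the step's change of entropy: plus where entropy falls, minus where it rises. This step's reaction energy: -2.4 kcal/mol in electronic energy, -0.7 kcal/mol in free energy; the correction is +1.7 kcal/mol. The number of molecules stays the same, so translation and nearly all rotation carry over: the entropy term alone comes to +0.9 kcal/mol; the rest of the correction, +0.8 kcal/mol, is zero-point energy and thermal enthalpy. Leaving the class aside and counting all 17,607 computed steps in which one molecule becomes another, none larger than 26 non-hydrogen atoms, the median of the corrections is +0.1 kcal/mol and four in five fall between -1.6 kcal/mol and +3.1 kcal/mol; so the rule by the count of molecules reads, for a step of no known class: its electronic reaction energy unchanged, with 3.0 kcal/mol as the margin. Within the class, over 55 counted steps, the correction has its median at +1.3 kcal/mol; +0.8 kcal/mol to +1.8 kcal/mol holds four of five; this step's own correction lies inside that range. To estimate the reaction energy in free energy of a further step of this class, add 1.3 kcal/mol to its electronic reaction energy and allow a margin of 0.5 kcal/mol, the greatest distance from the median inside that range; at least four in five of the counted steps lie within it; the margins told here describe the correction's spread, not the reaction energy's accuracy. Worked on this step, the rule by the count of molecules keeps -2.4 kcal/mol; the calculation has -0.7 kcal/mol; the two lie 1.7 kcal/mol apart, inside the count's margin of 3.0 kcal/mol. With the class known, -2.4 kcal/mol plus 1.3 kcal/mol comes to -1.1 kcal/mol, which leaves 0.4 kcal/mol to the computed -0.7 kcal/mol, inside the class's margin of 0.5 kcal/mol; on this step the class's rule is the closer of the two.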